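The problem as set concerns the step `[H]/N=[CH:5]/[O:4][CH2:3][O:9]CC>>[O:4]=[CH2:3].[H]/N=[CH:5]/[O:9]CC`, in which the reactant `[H]/N=[CH:5]/[O:4][CH2:3][O:9]CC` gives the two products `[CH2:3]=[O:4]` and `[H]/N=[CH:5]/[O:9]CC`. How high is the barrier above the reactant, and what are the lengths of C5-O9, C5-O4 and C3-O9 at the transition state? The convention of the answer is fixed by the following statement. The RGD1 data set reports no path followed from this saddle point at a DFT level; it assigned the saddle point to this reaction with a trained classifier. The saddle point and the energies are the set's: electronic energies at B3LYP-D3/TZVP in the gas phase, each side as the set optimised it, each molecule on its own. Ours, at B3LYP-D3(BJ)/def2-SVP on the set's geometries, are the bond orders (Wiberg, IAO basis) and the IAO charges.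

The solution begins with the drawn structures. In the reactant, O4 bridges C5 and C3, and O9 joins C3 to the ethyl group. In the products, O9 is bonded to C5, while C3 and O4 make up the small carbonyl product. C5-O9 therefore forms, and C5-O4 and C3-O9 break. C3-O4 rises to a double bond. The four reacting atoms close a ring of four atoms at the transition state.

The forecaster reasoned that a small ring in which two sigma bonds break and one forms, with no hydrogen transfer to help, should carry a high barrier. It reasoned that C5 could accept the lone pair of O9 with the nitrogen taking up density, and that this should temper the cost. The forecaster expected C3-O9 to be heavily stretched, since O4 would stabilise the cationic methylene left behind and O9 would have to swing across the ring. The forecaster pictured C5 as nearly tetrahedral, so that C5-O4 should be lengthened to a smaller degree.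

For the energy, the data set's saddle point stands at a barrier of 59.3 kcal/mol above the reactant. On this quantity, the blind forecast of 56.0 kcal/mol for the barrier lies 3.3 kcal/mol under the calculated value. The two sides differ by a reaction energy of 11.6 kcal/mol. The back reaction has a 47.7 kcal/mol reverse barrier above the separate products.

The geometry is the remaining question. The optimised saddle point shows 1.66 Å for C5-O9 and 1.85 Å for C5-O4 and 1.57 Å for C3-O9 at the transition state. The forecast of 1.75 Å for C5-O4 is 0.10 Å shorter than the calculated value and counts as a hit. As to the bond between the methylene carbon and the ethoxy oxygen, the forecast of 2.00 Å for C3-O9 is 0.43 Å longer than the calculated value. The bond orders address the same two breaking bonds: the bond order of C3-O9 at the transition state, 0.71, is larger than that of C5-O4, 0.42. Across all three, the three forming and breaking bonds have made 48% of their change in bond order on average at the transition state, and this is a central transition state.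

The answer: a barrier of 59.3 kcal/mol above the reactant at B3LYP-D3/TZVP; C5-O9 at 1.66 Å and C5-O4 at 1.85 Å and C3-O9 at 1.57 Å at the transition state.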